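A: Start with `O=[S@:8]1[CH2:7][C:3](Oc2ccccc2)=[CH:6][CH2:2][O:9]1`. The six-membered ring holds S8, C7, C3, C6, C2 and O9. S8 carries an exocyclic oxygen besides its ring bonds to C7 and O9.

B: And the carbon side of the ring?

A: C7 and C2 are both methylene carbons, C7 next to sulfur and C2 next to the ring oxygen. C3 bears the phenoxy group and is double-bonded to C6, which carries one hydrogen.

B: Which bonds have to go?

A: The reaction as drawn is `O=[S@:8]1[CH2:7][C:3](Oc2ccccc2)=[CH:6][CH2:2][O:9]1>>O=[S:8]=[O:9].c1ccc(O[C:3](=[CH2:7])[CH:6]=[CH2:2])cc1`. C7-S8 breaks and C2-O9 breaks. C7-C3 rises to a double bond, C6-C2 rises to a double bond, O9-S8 rises to a double bond and C3-C6 drops to a single bond. The fragments are sulfur dioxide, `O=S=O`, and the diene `C=CC(=C)Oc1ccccc1`.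

B: Where is the fork, if every bond is the same on both sides?

A: In the name of the path. The endo path starts from the ring just shown, and the exo path starts from `O=[S@@:8]1[CH2:7][C:3](Oc2ccccc2)=[CH:6][CH2:2][O:9]1`. The two drawings differ in the configuration at S8 and in nothing else, so they are mirror images, and either enantiomer can take either path.

B: What would one expect from the structures alone?

A: The forecaster pictured the sulfinyl oxygen tucked over the forming diene in the endo arrangement and turned outward in the exo one. The forecaster mistakenly reasoned that the sulfur lone pair would line up against the breaking C7-S8 bond on the endo path, though a lone pair on S8 cannot lie anti to one of that atom's own bonds. On that view, O9 should also donate into the weakening bonds there. The forecaster argued that this would stabilise the partly broken bonds and the departing sulfur dioxide. A further contact should link the sulfinyl oxygen to C3 and C6 on the endo path, and the exo path would lack it. The phenoxy group should act on both paths alike. The forecaster expected that the endo path would have the lower barrier and guessed a size for the gap.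

B: How high are the two barriers?

A: Energies are given in electronic energy at ωB97M-V/def2-TZVP//B3LYP-D3(BJ)/def2-SVP in the gas phase, unless something else is named, and a barrier is counted from the reactant at its lowest located minimum. The blind forecast that the endo path would have the lower barrier holds: the barrier in electronic energy above the reactant at its lowest located minimum at ωB97M-V/def2-TZVP//B3LYP-D3(BJ)/def2-SVP in the gas phase on the exo path, 24.2 kcal/mol, is higher than that on the endo path, 21.0 kcal/mol.

B: And the size of the gap?

A: The blind forecast of 2.0 kcal/mol for the gap by which the endo path would lie below the other, both barriers taken in electronic energy above the reactant at its lowest located minimum at ωB97M-V/def2-TZVP//B3LYP-D3(BJ)/def2-SVP in the gas phase, came out 1.2 kcal/mol too small, which counts as a hit.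

B: Path against path?

A: The barrier in electronic energy above the reactant at its lowest located minimum at ωB97M-V/def2-TZVP//B3LYP-D3(BJ)/def2-SVP in the gas phase of the endo path lies 3.2 kcal/mol below that of the exo path, and the endo path is favoured over the exo path, of the paths computed.

B: What do the two saddle points look like?

A: In each, the reacting atoms form a ring of six atoms. The bond orders are of Wiberg's kind, in the IAO basis and the charges are IAO charges, at B3LYP-D3(BJ)/def2-SVP. The transition state is central in both paths.

B: The two breaking bonds and the charges around them?

A: The two paths are about the same in the share of its change in bond order that C7-S8 has made, the share of its change in bond order that C2-O9 has made, the charge on C2, the charge on O9 and the charge on S8, all at the transition state.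

B: And C7, the carbon that parts from sulfur?

A: The calculation has a charge of -0.41 e on C7 at the endo transition state, beside a charge of -0.39 e on C7 at the exo transition state.

B: What of the two sides of the reaction, reactant against separated fragments?

A: The reaction energy in electronic energy between the separate, relaxed molecules of the two sides at ωB97M-V/def2-TZVP//B3LYP-D3(BJ)/def2-SVP in the gas phase on the exo path, 9.4 kcal/mol, and that on the endo path, 9.5 kcal/mol, are about the same. The small gap between them can only come from the conformers computed.

B: And the barriers from the method behind the geometries?

A: The barrier in electronic energy above the reactant at its lowest located minimum at B3LYP-D3(BJ)/def2-SVP in the gas phase on the endo path, 17.7 kcal/mol, is lower than that on the exo path, 20.2 kcal/mol.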